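`[CH:4]#[N+:6][S-:1].CS[CH:8]=[CH2:7]`

Two bonds have to be made here, C4-C7 and S1-C8, and nothing has to be broken outright: `[CH:4]#[N+:6][S-:1].CS[CH:8]=[CH2:7]>>CS[C@@H:8]1[S:1][N:6]=[CH:4][CH2:7]1`. Take the left side as drawn. The left-hand molecule is a chain of three heavy atoms, with C4 carrying one hydrogen, N6 carrying the formal positive charge and S1 carrying the formal negative charge. Its partner is an alkene: C8 holds a methylthio group, and C7 is a bare methylene end. C7 pairs with C4, and C8 pairs with S1. N6 takes part in neither new bond. C4-N6 is drawn triple on the left and double on the right. C7-C8 drops to a single bond. The methylthio group stays on C8, and in the drawing C8 becomes a stereocentre. On the right stands a ring of five atoms.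

The step drawn here, read from left to right, is a 1,3-dipolar cycloaddition of a nitrile sulfide to an alkene.

The drawing shows where the atoms start and where they finish. The path between them is a job for the calculation, and following it takes two conventions. Unless something else is named, an energy here is an electronic energy at B3LYP-D3(BJ)/def2-SVP in the gas phase, and a barrier is counted from the complex of the two partners. The bond orders are of Wiberg's kind, in the IAO basis.

The two distances to watch are C4-C7 and S1-C8: 2% into the stretch of the path in which the bonds change, the electronic energy at B3LYP-D3(BJ)/def2-SVP in the gas phase stands at 4.8 kcal/mol above the complex of the two partners; C4-C7 is 2.60 Å long (bond order 0.07), S1-C8 is 3.29 Å long (0.05).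

Where on this stretch does the transition state lie? The transition state lies at 22% of the stretch of the path in which the bonds change. How far have the bond changes come at the transition state? Judged by how far the bond changes have come at the transition state, 23% on average (under 40% early, over 60% late), the transition state is early; the per cent of the stretch says where it lies on the way, which is another measure. And how high is the barrier that a chemist has to pay for? The calculation gives a barrier in electronic energy above the complex of the two partners at B3LYP-D3(BJ)/def2-SVP in the gas phase that comes to 7.8 kcal/mol. Beside it stands a barrier in electronic energy above the complex of the two partners at ωB97M-V/def2-TZVP//B3LYP-D3(BJ)/def2-SVP in the gas phase that comes to 12.4 kcal/mol.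

Do C4-C7 and S1-C8 change together, or one after the other? Along the path C4-C7 changes before S1-C8. In the calculation, C4-C7 is half changed at 31% of the stretch of the path in which the bonds change, and S1-C8 is half changed at 53% of that stretch.

The atoms to look at next are S1 and C8, with C4 and C7 beside them: 98% into the stretch of the path in which the bonds change, the electronic energy at B3LYP-D3(BJ)/def2-SVP in the gas phase stands at 32.6 kcal/mol below the complex of the two partners; C4-C7 is 1.52 Å long (bond order 0.99), S1-C8 is 2.09 Å long (0.85).

At 98% of that stretch the path is not yet at its end: the energy there lies 6.8 kcal/mol above the minimum at the product end of the path. The whole step carries a reaction energy in electronic energy between the minima at the two ends of the path at B3LYP-D3(BJ)/def2-SVP in the gas phase that comes to -39.4 kcal/mol. On the same geometries the more reliable ωB97M-V/def2-TZVP puts this step's reaction energy about 6 kcal/mol lower than B3LYP-D3(BJ)/def2-SVP does, which would make it about -45 kcal/mol.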